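Start at the reactant end of the path, where no bond has yet started to change. The step as drawn is `Clc1ccccc1[C:3]#[N+:1][S-:8].C[C:5]#[C:7]Br>>C[c:5]1[s:8][n:1][c:3](-c2ccccc2Cl)[c:7]1Br`. As drawn, from left to right, this step is a 1,3-dipolar cycloaddition of a nitrile sulfide to an alkyne.

What are the two molecules at this end? One is the nitrile sulfide `Clc1ccccc1[C:3]#[N+:1][S-:8]`, which holds a chain of three atoms: C3, N1 and S8. C3 is joined to N1 by a triple bond, and N1 is joined to S8 by a single bond. N1 carries a formal positive charge and S8 a formal negative charge. The other molecule is the alkyne `C[C:5]#[C:7]Br`, whose triple bond runs between C5 and C7.

What sits on the reacting atoms? C3 bears a phenyl ring, and that ring carries a chlorine atom on the carbon next to the one bonded to C3. C5 bears a methyl group. C7 bears a bromine atom. N1 is bonded to C3 and S8 and bears no further group. S8 is bonded to N1 alone. None of these five atoms carries a hydrogen.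

Which bonds form? There are two. C3-C7 forms and joins the carbon with the chlorophenyl group to the carbon with the bromine atom. S8-C5 forms and joins the sulfur atom to the carbon with the methyl group. Each end of the three-atom chain thus takes one end of the alkyne.

Which other bonds change? C3-N1 is drawn as a triple bond in the reactant and as a ring bond in the product. C7-C5 is drawn the same way, triple in the reactant and a ring bond in the product. Both go down in bond order. S8 stays bonded to N1.

What stands at the product end? The product is `C[c:5]1[s:8][n:1][c:3](-c2ccccc2Cl)[c:7]1Br`. Its ring has five members: one sulfur, one nitrogen and three carbons. Going round from C5, the atoms run S8, N1, C3, C7 and back to C5. As drawn, N1 and S8 carry no formal charge there. The chlorophenyl group stays on C3, the bromine atom on C7 and the methyl group on C5.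

How far a bond has come means the share that it has made of its change in Wiberg bond order between the path's two ends; energies are electronic, at B3LYP-D3(BJ)/def2-SVP, in the gas phase, counted from the complex of the two partners. 17.6 kcal/mol is the barrier, -71.5 kcal/mol the reaction energy. The saddle point in numbers: C3-C7 2.36 Å (bond order 0.21) and S8-C5 2.73 Å (bond order 0.22).

18%: so far, on the mean, the two forming bonds have come at the saddle point; over 205 steps of the class, computed alike, the median is 18%, and the middle eight tenths run from 16% to 20%: this step lies inside that span. Of these steps the half with a reaction energy of -75.4 kcal/mol or under has its saddle points at a median of 17%, the other half at 19%: in this class the bonds have come less far at the saddle points of the more downhill steps; this step is of the less downhill half. Taken class by class, 87 classes computed alike: the classes' saddle points lie at a median of 27% in the third with the most downhill median reaction energies (-107.9 kcal/mol to -31.5 kcal/mol), 39% in the middle third, 51% in the third at the uphill end (-9.5 kcal/mol to +39.7 kcal/mol); this step's class, at -75.4 kcal/mol, belongs to the first third; for related steps textbooks know this direction, the more downhill the earlier the saddle point, as the Hammond postulate. In this step's class the bonds have come within 2 points of the class's median in eight of ten or more of the steps: so much to allow for on a next step of the class; less far the more downhill that next step is. B3LYP-D3(BJ)/def2-SVP puts this step's reaction energy too high: on the same geometries ωB97M-V/def2-TZVP gives -82.3 kcal/mol. At ωB97M-V/def2-TZVP the median reaction energy for this step's class would be about -83 kcal/mol in place of -75.4 kcal/mol.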